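`C=CC[N+:1](=[CH2:3])[O-:5].C[C:9]#[CH:2]>>C=CC[N:1]1[CH2:3][CH:2]=[C:9](C)[O:5]1`

`C=CC[N+:1](=[CH2:3])[O-:5].CC(C)[C:9]#[CH:2]>>C=CC[N:1]1[CH2:3][CH:2]=[C:9](C(C)C)[O:5]1`

Read from left to right, both reactions drawn here are of one class: each is a 1,3-dipolar cycloaddition of a nitrone to an alkyne.

The single change between the two drawings sits on C9 of the alkyne: the methyl member has a methyl group there, the isopropyl member an isopropyl group. The nitrone is the same molecule in both. Its N1 carries an allyl group and a positive formal charge, O5 carries the negative charge, and C3 is a methylene end double-bonded to N1. The alkyne is terminal: C2 holds a hydrogen, and C9 holds the varied group. In both members two bonds form, C3-C2 and O5-C9, and each joins the nitrone to the alkyne. No bond breaks as drawn. C3-N1 drops to a single bond, and C2-C9 goes from a triple bond to a double bond. The varied group stands directly on an atom that gains a new bond, and it is next to C2, the other reacting alkyne carbon. The allyl double bond stays as drawn. Each product is a neutral five-membered ring of N1, C3, C2, C9 and O5, with a C2-C9 double bond in the ring, the allyl group on N1, and the methyl or isopropyl group on C9, which is bonded to O5.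

The barriers are given at B3LYP-D3(BJ)/def2-SVP, in the gas phase, all of them; the two barriers have the same kind of zero: the separated molecules; the geometries come from B3LYP-D3(BJ)/def2-SVP for both kinds of energy, the harmonic frequencies from the same level; a gap is called only where it is larger than 1.0 kcal/mol; the free energies are for 298.15 K, each molecule taken as an ideal gas at 1 atm; at the saddle point the two molecules move as one: of two molecules' translation and rotation only one molecule's is left, and the free energy counts that loss where the electronic energy does not.

In electronic energy the barrier is 7.7 kcal/mol for the methyl member and 6.5 kcal/mol for the isopropyl member: the isopropyl member has the lower barrier, by 1.2 kcal/mol.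

The methyl member's barrier stands at 20.2 kcal/mol and the isopropyl member's at 20.0 kcal/mol in free energy: the two lie 0.2 kcal/mol apart, too close to call.

Between electronic energy and free energy the two barriers move by +12.5 kcal/mol (the methyl member) and +13.5 kcal/mol (the isopropyl member); the gap between the two, counted as the isopropyl member's barrier less the methyl member's, changes from -1.2 kcal/mol to -0.2 kcal/mol, by 1.0 kcal/mol.

Taking the counted pairs of the class together, 264 pairs of 272 reactions, a barrier's move has a median size of 13.4 kcal/mol, a gap's move one of 0.5 kcal/mol, and eight of ten gaps move by no more than 0.9 kcal/mol; the order that is called in electronic energy, in 181 pairs, stands in free energy in 162, is turned round in none and is too close to call in 19; this pair is among those counted.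

Turning to a further pair of the class, what the gap is in electronic energy serves as the estimate in free energy, and eight of ten stay within 0.9 kcal/mol of that; a single barrier is another matter: its median move, 13.4 kcal/mol, is at least twice the gap's, 0.5 kcal/mol; the 0.9 kcal/mol comes from the spread of the gaps' moves and says nothing of the error of the harmonic treatment.

Worked on this pair: a move of 1.0 kcal/mol, beyond the allowance of 0.9 kcal/mol; the isopropyl member has the lower barrier in electronic energy; in free energy the two are too close to call.

How often such an estimate holds was counted on some computed cases of the class; for further cases it may hold less often.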